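`[N-:7]=[N+:9]=[O:1].CC(=O)[C:4]#[C:2]C(C)(C)C`

Which bonds have to be made and which broken, and between which of the labelled atoms O1, N7, C2 and C4? Start from the reaction as drawn: `[N-:7]=[N+:9]=[O:1].CC(=O)[C:4]#[C:2]C(C)(C)C>>CC(=O)[c:4]1[o:1][n:9][n:7][c:2]1C(C)(C)C`.

The step drawn here, read from left to right, is a 1,3-dipolar cycloaddition of nitrous oxide to an alkyne.

What are you looking at on the left? Nitrous oxide is a chain of three atoms, N7, N9 and O1, joined by two double bonds, with a formal negative charge on the end nitrogen N7 and a formal positive charge on the central N9. Its partner is an alkyne, with C4 triple-bonded to C2. C4 carries the acetyl group, and C2 carries the tert-butyl group. Which bonds must you make? Two: O1-C4 forms at one end of the chain, and N7-C2 forms at the other. And which bonds are gone? As drawn, no pair of joined atoms comes apart: the triple bond between C4 and C2 and the two double bonds of the chain give way to bonds of a ring. On the right you have one molecule, a five-membered ring of O1, N9, N7, C2 and C4, with both formal charges gone.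

All energies are electronic energies in the gas phase; each reaction energy is taken between the separate, relaxed molecules of the two sides; both levels are run on one set of geometries, from B3LYP-D3(BJ)/def2-SVP. The reaction energy of this step is -41.8 kcal/mol at M06-2X/def2-TZVP, -45.1 kcal/mol at ωB97M-V/def2-TZVP; the shift is -3.3 kcal/mol. For this class (56 counted steps), the shift has a median of -3.4 kcal/mol, eight of ten from -3.9 kcal/mol to -3.1 kcal/mol; among those counted, this step lies inside that span. For a further step of this class, its reaction energy at M06-2X/def2-TZVP less 3.4 kcal/mol stands for the one at ωB97M-V/def2-TZVP, allowing 0.5 kcal/mol (how far the span above reaches from its median); that margin is on the change of level alone. Worked on this step, -41.8 kcal/mol less 3.4 kcal/mol makes -45.2 kcal/mol, against -45.1 kcal/mol at ωB97M-V/def2-TZVP; the difference, 0.1 kcal/mol, is inside the margin.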